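For the step `FC(F)(F)/[CH:2]=[CH:4]/[CH:7]=[CH2:8].c1coc(C[CH:3]=[O:9])c1>>FC(F)(F)[C@H:2]1[CH:4]=[CH:7][CH2:8][O:9][C@@H:3]1Cc1ccco1`, how high is the barrier, how long are the forming bonds at the transition state, and where on the path does that transition state stand?

The forecaster thought that the trifluoromethyl group on C2 would pull density out of that end of the diene. The step drawn here, read from left to right, is a hetero-Diels-Alder reaction of a diene with a heterodienophile. Partner A is `[CH2:8]=[CH:7]/[CH:4]=[CH:2]/C(F)(F)F`, which bears C2, C4, C7 and C8, and partner B is `[O:9]=[CH:3]Cc1ccco1`, which bears C3 and O9. Partner A carries the trifluoromethyl group on C2, and C8 is its methylene end. Partner B holds the carbonyl C3-O9, and a methylene link joins C3 to the furan ring. The drawing shows what must change. C2-C3 and C8-O9 form, and they close a six-membered ring that contains O9. C4-C7 rises to a double bond. C2-C4, C7-C8 and C3-O9 each drop to a single bond.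

The forecaster expected the group on C2 to make the formation of C2-C3 sluggish. It judged the aldehyde to be only weakly activated by its furylmethyl group. It reasoned that the oxygen end would have no Lewis acid to help it. The forecaster concluded that all of this would raise the barrier. It thought that the carbonyl carbon would be the electrophilic site. It reasoned that C2-C3 would be the shorter forming bond since the carbon-oxygen bond should tighten only as charge moved onto oxygen. The forecaster expected a greater distance for C8-O9. It concluded that a raised barrier and a ring closed on the carbon side would place the transition state around the middle of the path.

Now the calculation. The setting, unless another is named: electronic energy, ωB97M-V/def2-TZVP//B3LYP-D3(BJ)/def2-SVP, the gas phase, with a barrier measured from the separated molecules. The transition state computed for this step is the exo one; the endo one lies lower in energy. The orbitals of the separate partners open the account. Partner B offers the HOMO of partner B at -6.2 eV at B3LYP-D3(BJ)/def2-SVP, and partner A offers the LUMO of partner A at -1.8 eV at B3LYP-D3(BJ)/def2-SVP. Of the two possible pairings, the gap from the HOMO of partner A to the LUMO of partner B at B3LYP-D3(BJ)/def2-SVP, 6.3 eV, is larger than the gap from the HOMO of partner B to the LUMO of partner A at B3LYP-D3(BJ)/def2-SVP, 4.4 eV.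

The height of the climb comes next. The calculation gives a barrier that comes to 24.0 kcal/mol above the separated molecules, in electronic energy at ωB97M-V/def2-TZVP//B3LYP-D3(BJ)/def2-SVP in the gas phase. The blind forecast of 31.0 kcal/mol for the barrier in electronic energy above the separated molecules at ωB97M-V/def2-TZVP//B3LYP-D3(BJ)/def2-SVP in the gas phase turned out 7.0 kcal/mol too high. The far side of the path ends at a reaction energy of -28.0 kcal/mol between the separate, relaxed molecules of the two sides, in electronic energy at ωB97M-V/def2-TZVP//B3LYP-D3(BJ)/def2-SVP in the gas phase.

Then the geometry of the saddle point, taking the carbon end of the new ring on its own. The optimised structure has C2-C3 measuring 2.16 Å at the transition state. The forecast of 2.08 Å for C2-C3 turned out 0.08 Å too short, which counts as a hit. At the oxygen end of the ring the same structure has C8-O9 measuring 1.96 Å. The forecast of 2.38 Å for C8-O9 turned out 0.42 Å too long. The finished ring has C2-C3 measuring 1.54 Å at the product end of the path and C8-O9 measuring 1.41 Å.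

The remaining question concerns the place of the transition state on the path. By bond order is meant the Wiberg bond order in the IAO basis, by charge the IAO charge, at B3LYP-D3(BJ)/def2-SVP. The methylene end of partner A carries -0.26 e on C8 at the reactant end of the path and -0.10 e on C8 at the transition state. The carbonyl carbon of partner B carries 0.28 e on C3 at the reactant end of the path and 0.17 e on C3 at the transition state. Between the partners, the computed structure has C2-C3 with a bond order of 0.41 and C8-O9 with a bond order of 0.40. Inside the diene chain stand C4-C7 with a bond order of 1.45 and C2-C4 with a bond order of 1.40. Beside these come C7-C8 with a bond order of 1.42 and C3-O9 with a bond order of 1.47. C2-C3 stands at 42% of its change in bond order, and C8-O9 stands at 41% of its change in bond order. The two forming bonds have made 41% of their change in bond order on average, with a synchronicity of 0.98 at the transition state. The path runs in one stage. The blind forecast that the transition state would be central holds: this is a central transition state.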